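What can be read off the drawing before any energy is asked for? The reactant `CO[C:9]1=[CH:1][CH2:5][C:3](=O)[O:8][CH2:6]1` is a six-membered ring. C9 bears a methoxy group and is double-bonded to C1. C3 carries the carbonyl oxygen and sits between C5 and the ring oxygen O8. C6 is a methylene between C9 and O8. To reach `[CH2:5]=[CH:1][C:9](=[CH2:6])OC` and `O=[C:3]=[O:8]`, C5-C3 breaks and C6-O8 breaks. C5-C1 rises to a double bond, C9-C6 rises to a double bond, O8-C3 rises to a double bond, and C1-C9 drops to a single bond.

How high should the climb be? The forecaster reasoned that positive character would build on C6 as its bond to oxygen stretched, and that the methoxy oxygen would donate into the allylic system, but it was probably mistaken to count on this donation, since a donor on the middle carbon, C9, cannot take up that charge by resonance. It reasoned that this polarisation should ease the climb. It still expected a costly step, since two sigma bonds would have to go in one cyclic array. For the reaction energy, the forecaster argued that the lost sigma bonds would be nearly paid back by the new pi bonds, so the balance should come out slightly on the product side.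

Which number is meant by the barrier? A convention has to be fixed: unless something else is named, an energy here is an electronic energy at ωB97M-V/def2-TZVP on geometries from B3LYP-D3(BJ)/def2-SVP in the gas phase, and a barrier is counted from the reactant at its lowest located minimum. For this saddle point the calculation finds a barrier of 50.8 kcal/mol in electronic energy above the reactant at its lowest located minimum at ωB97M-V/def2-TZVP//B3LYP-D3(BJ)/def2-SVP in the gas phase. The blind forecast of 36.0 kcal/mol for the barrier in electronic energy above the reactant at its lowest located minimum at ωB97M-V/def2-TZVP//B3LYP-D3(BJ)/def2-SVP in the gas phase was 14.8 kcal/mol too low. On the balance between the two sides, the blind forecast of -3.0 kcal/mol for the reaction energy in electronic energy between the separate, relaxed molecules of the two sides at ωB97M-V/def2-TZVP//B3LYP-D3(BJ)/def2-SVP in the gas phase was 3.4 kcal/mol too low.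

What happens once the vibrations are counted? With the zero-point term, going from electronic energy to electronic energy with zero-point energy at B3LYP-D3(BJ)/def2-SVP in the gas phase lowers the barrier, counted from the reactant at its lowest located minimum, by 2.7 kcal/mol. The thermal terms come next: going from electronic energy to enthalpy at B3LYP-D3(BJ)/def2-SVP in the gas phase lowers the barrier, counted from the reactant at its lowest located minimum, by 2.6 kcal/mol. The harmonic treatment then yields a barrier of 48.3 kcal/mol in free energy (harmonic, 1 atm) above the reactant at its lowest located minimum at ωB97M-V/def2-TZVP//B3LYP-D3(BJ)/def2-SVP in the gas phase. Does the handling of the low modes matter? With them damped, the result is a barrier of 48.2 kcal/mol in free energy (low modes after Grimme, 1 atm) above the reactant at its lowest located minimum at ωB97M-V/def2-TZVP//B3LYP-D3(BJ)/def2-SVP in the gas phase. The standard state of a free energy for dissolved species is a fixed reference concentration of each species, in place of a fixed reference pressure. At that reference the computed value is a barrier of 48.3 kcal/mol in free energy (harmonic, 1 M) above the reactant at its lowest located minimum at ωB97M-V/def2-TZVP//B3LYP-D3(BJ)/def2-SVP in the gas phase.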